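Look with me at what the drawing gives you: `CC[N+:4]([BH-:7](C)C)=[C:3](C)C>>CC[N:4]([B:7](C)C)[CH:3](C)C`. What sits on the reacting atoms? On the left, B7 carries two methyl groups and H7, and it is bonded to N4. N4 carries an ethyl group and is joined to C3 by a double bond, and C3 carries two methyl groups. You can read a formal positive charge on N4 and a formal negative charge on B7. The step drawn here, read from left to right, is a hydride shift from boron to carbon in the Lewis adduct of a borane and an imine. The step starts from the Lewis adduct of the borane and the imine, and the B-N bond stays; the saddle point and the path are computed here for that adduct alone, in the gas phase. Which bonds change between these atoms? B7-H7 breaks, H7-C3 forms, and C3-N4 drops to a single bond. And what is new on the right? You find the former H7 on C3 beside its two methyl groups, B7 bears no hydrogen, and the formal charges are gone. Gas phase, electronic energies, barriers from the reactant at its lowest located minimum; the geometries come from B3LYP-D3(BJ)/def2-SVP. Between B3LYP/def2-SVP and B3LYP-D3(BJ)/def2-SVP this step's barrier moves by -0.1 kcal/mol: from 25.7 kcal/mol to 25.6 kcal/mol. In its class the 108 steps computed alike have a median move of 0.0 kcal/mol; eight of ten of those steps lie between -0.5 kcal/mol and +0.6 kcal/mol: this step lies inside that span. In the median the class hardly moves, by 0.0 kcal/mol: what matters is the allowance; take the barrier at B3LYP/def2-SVP of a next step computed alike and add the median of its class; the barrier at B3LYP-D3(BJ)/def2-SVP should lie within 0.6 kcal/mol of that: in the class itself that held for eight of ten or more of the steps. The bare distance between this step's two barriers is 0.1 kcal/mol; the sum comes to 25.7 kcal/mol with the median, 0.1 kcal/mol away: within the allowance. This step belongs to the 108 steps counted.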